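`C[N+:2](=[CH2:6])[CH2-:4].C[C:1]#[C:9]c1ccoc1`

Notes on one swap at C9. One partner is `C[N+:2](=[CH2:6])[CH2-:4]`: a methyl on N2 and a methylene end on each side, C4 and C6. The other partner, in the first member, is `C[C:1]#[C:9]c1ccoc1`, with a methyl on C1 and the 3-furyl group on C9. The whole reaction as drawn: `C[N+:2](=[CH2:6])[CH2-:4].C[C:1]#[C:9]c1ccoc1>>C[N:2]1[CH2:6][C:1](C)=[C:9](c2ccoc2)[CH2:4]1`. The second member keeps all of this and carries a 1,3-dioxolan-2-yl group on C9: `C[C:1]#[C:9]C1OCCO1`. The varied group therefore sits directly on a reacting atom. C4-C9 forms at that carbon, and C6-C1 forms at the carbon bearing the methyl. The product ring has five atoms.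

The forecaster reasoned that the 1,3-dioxolan-2-yl group would behave much like a branched alkyl group. It reasoned that this saturated ring could offer no conjugation with the forming double bond. The forecaster expected the 3-furyl group to conjugate with the triple bond and lower its empty orbital. The forecaster argued that the furan ring should also spread what develops on C9 over its pi system. The forecaster concluded that the 3-furyl member should have the lower barrier, and it guessed a figure for the gap.

The setting, unless another is named: electronic energy, ωB97M-V/def2-TZVP//B3LYP-D3(BJ)/def2-SVP, the gas phase, with a barrier measured from the complex of the two partners. On the ordering of the two members, the blind forecast that the 3-furyl member would have the lower barrier does not hold: the barrier in electronic energy above the complex of the two partners at ωB97M-V/def2-TZVP//B3LYP-D3(BJ)/def2-SVP in the gas phase for the 3-furyl member, 6.7 kcal/mol, is higher than that for the 1,3-dioxolan-2-yl member, 4.7 kcal/mol. The blind forecast of 2.5 kcal/mol for the gap by which the 3-furyl member would lie below the other, both barriers taken in electronic energy above the complex of the two partners at ωB97M-V/def2-TZVP//B3LYP-D3(BJ)/def2-SVP in the gas phase, came out 4.5 kcal/mol too large. The barrier in electronic energy above the complex of the two partners at ωB97M-V/def2-TZVP//B3LYP-D3(BJ)/def2-SVP in the gas phase of the 1,3-dioxolan-2-yl member lies 2.0 kcal/mol below that of the 3-furyl member.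

Now the transition states, bond by bond. The bond orders are of Wiberg's kind, in the IAO basis and the charges are IAO charges, at B3LYP-D3(BJ)/def2-SVP. The group stands on C9. The bond to ask about is C4-C9, then C6-C1. At the transition state of the 3-furyl member, C6-C1 and C4-C9 are about equally far along, and C6-C1 and C4-C9 are about equally far along at the transition state of the 1,3-dioxolan-2-yl member. How evenly do the two bonds change? The synchronicity at the transition state of the 1,3-dioxolan-2-yl member, 1.00, is larger than that at the transition state of the 3-furyl member, 0.89. As for the place on the path, the transition state is early in both members. Now the atom bearing the varied group: the charge on C9 at the transition state of the 3-furyl member, -0.11 e, is more positive than that at the transition state of the 1,3-dioxolan-2-yl member, -0.14 e. Across the rest of the reacting atoms, the two members are about the same in the mean share of their change in bond order that the two forming bonds have made, the charge on C6, the charge on C4 and the charge on C1, all at the transition state.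

The step ends at the two rings, `CC1=C(c2ccoc2)CN(C)C1` and `CC1=C(C2OCCO2)CN(C)C1`. For these end points, the reaction energy in electronic energy between the minima at the two ends of the path at ωB97M-V/def2-TZVP//B3LYP-D3(BJ)/def2-SVP in the gas phase for the 3-furyl member, -81.0 kcal/mol, is higher than that for the 1,3-dioxolan-2-yl member, -82.6 kcal/mol.

One last look, at the pair of barriers from the geometry step. The 3-furyl member shows a 5.8 kcal/mol barrier in electronic energy above the complex of the two partners at B3LYP-D3(BJ)/def2-SVP in the gas phase for the 3-furyl member. The 1,3-dioxolan-2-yl member shows a 4.5 kcal/mol barrier in electronic energy above the complex of the two partners at B3LYP-D3(BJ)/def2-SVP in the gas phase for the 1,3-dioxolan-2-yl member.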